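Before any calculation, a forecaster had the structures of the reactants and the product, the bonds that change, the level and the medium, and no computed number at all. Energies and lengths lay beyond its view. The step as drawn is `CN(C)C(=O)[N-:1]/[N+:9](C)=[N:7]/C.C[C:8]#[CH:2]>>CN(C)C(=O)[N:1]1[N:9](C)[N:7](C)[CH:2]=[C:8]1C`. The step drawn here, read from left to right, is a 1,3-dipolar cycloaddition of an azimine to an alkyne. Partner A is `C/[N:7]=[N+:9](\C)[N-:1]C(=O)N(C)C`, which bears N1, N7 and N9, and partner B is `[CH:2]#[C:8]C`, which bears C2 and C8. In partner A the chain of three nitrogens runs from N1 through N9 to N7. N1 bears the formal negative charge and the dimethylcarbamoyl group, N9 bears the formal positive charge and a methyl group, and N7 bears a methyl group. In partner B, C8 carries the methyl group and C2 carries a hydrogen. Two bonds form, N7-C2 and N1-C8, and they close a ring of five atoms in the product.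

The forecaster reasoned that the carbamoyl group would spread the negative charge of N1 onto the carbonyl oxygen. It concluded that N1 would be the less nucleophilic end of the chain and that N7 would be the more reactive end. The pairing of N7 with the unsubstituted C2 should give the shorter contact at the transition state, and N1-C8 should be the longer one. The forecaster judged that the acyl stabilisation of the chain would raise the barrier. It also reasoned that an unactivated alkyne would offer a weak orbital interaction. The forecaster pictured a central transition state, between the separated partners and the ring.

The calculation starts with the shape of the path: along the path the bonds change in one stage, and the saddle point has a single imaginary frequency of 410i cm-1. The optimised transition state has N7-C2 at 1.98 Å at the transition state. The forecast of 2.15 Å for N7-C2 came out 0.17 Å too long. On the other side of the ring of reacting atoms, the same structure has N1-C8 at 2.32 Å. The forecast of 2.30 Å for N1-C8 came out 0.02 Å too short, which counts as a hit. For comparison, the finished ring has N7-C2 at 1.41 Å at the product end of the path and N1-C8 at 1.43 Å. The motion over the saddle point divides between the two contacts: N7-C2 makes up 71% of the stretching of the two forming bonds in the imaginary mode, and N1-C8 makes up 29% of the stretching of the two forming bonds in the imaginary mode.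

Lengths alone leave open how far the electrons have moved. By bond order is meant the Wiberg bond order in the IAO basis, by charge the IAO charge, at B3LYP-D3(BJ)/def2-SVP. The two contacts carry N7-C2 with a bond order of 0.43 at the transition state and N1-C8 with a bond order of 0.26. Along the nitrogen chain and the alkyne stand N7-N9 with a bond order of 1.31, N9-N1 with a bond order of 1.25 and C2-C8 with a bond order of 2.43. N7-C2 has covered 39% of the way to its product bond order, and N1-C8 has covered 25% of the way to its product bond order. The two forming bonds have made 32% of their change in bond order on average, with a synchronicity of 0.79 at the transition state. The blind forecast that the transition state would be central does not hold: this is an early transition state.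

Energies come next: the level is ωB97M-V/def2-TZVP//B3LYP-D3(BJ)/def2-SVP in the gas phase and the energies are given in electronic energy, unless something else is named; a barrier is counted from the complex of the two partners. Bending the two molecules into their saddle-point shapes has a price, and the electronic distortion energy of partner B at B3LYP-D3(BJ)/def2-SVP in the gas phase, 12.3 kcal/mol, is larger than that of partner A, 10.2 kcal/mol. Against this cost stands an electronic interaction energy of -11.7 kcal/mol between the two distorted partners at the transition state at B3LYP-D3(BJ)/def2-SVP in the gas phase. The overall step comes with a reaction energy of -44.2 kcal/mol in electronic energy between the minima at the two ends of the path at ωB97M-V/def2-TZVP//B3LYP-D3(BJ)/def2-SVP in the gas phase. The height of the saddle point remains. On the geometries optimised at B3LYP-D3(BJ)/def2-SVP, the saddle point's and those of the minima on both sides, the barrier in electronic energy above the complex of the two partners in the gas phase comes to 18.0 kcal/mol at B3LYP-D3(BJ)/def2-SVP, 20.4 kcal/mol at B3LYP-D3(BJ)/def2-TZVP, 20.2 kcal/mol at ωB97X-D/def2-SVP, 22.7 kcal/mol at ωB97X-D/def2-TZVP and 21.4 kcal/mol at ωB97M-V/def2-TZVP. The blind forecast of 20.0 kcal/mol for the barrier in electronic energy above the complex of the two partners at ωB97M-V/def2-TZVP//B3LYP-D3(BJ)/def2-SVP in the gas phase came out 1.4 kcal/mol too low, which counts as a hit.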